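`C[c:11]1[n:4][n:9][cH:7][n:6][n:3]1.CC[C:2]#[C:10]C>>CC[C:2]1=[C:10](C)[C@H:7]2[N:9]=[N:4][C@:11]1(C)[N:3]=[N:6]2`

`C[c:11]1[n:4][n:9][cH:7][n:6][n:3]1.CO[C:2]#[C:10]C>>CO[C:2]1=[C:10](C)[C@@H:7]2[N:9]=[N:4][C@@:11]1(C)[N:3]=[N:6]2`

One class holds both reactions shown: taken from left to right as drawn, either one is a Diels-Alder reaction of an azine with an alkyne.

Both reactions share one molecule on the left-hand side: a six-membered ring of four nitrogens and two carbons, with a methyl group on one carbon. Around the ring the labels run C11, N4, N9, C7, N6, N3, with the methyl on C11 and a hydrogen on C7. Beside it stands an alkyne with the triple bond C2-C10 and a methyl group on C10, in the ethyl member and in the methoxy member alike. The right-hand side of each reaction is a single bicyclic molecule: C7 and C11 are the bridgeheads, and three two-atom bridges link them, N3-N6, N4-N9 and C2-C10. The right-hand side has two bonds that the left-hand side lacks: C11-C2 forms and C7-C10 forms. No bond is lost, but C11-N3, C11-N4, N6-C7 and N9-C7 drop to single bonds, N3-N6 and N4-N9 rise to double bonds, and C2-C10 drops to a double bond. The one changed group sits on C2: an ethyl group in the ethyl member, a methoxy group, bound through its oxygen, in the methoxy member. On the left-hand side C2 is an alkyne carbon; on the right-hand side the group is still on C2, now an alkene carbon bonded to the bridgehead C11.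

Either member's reaction energy is a difference between the separate, relaxed molecules of the two sides: right-hand side less left-hand side; the structures of reactants and products were optimised once, in the gas phase, and both media use them; neither the kind of energy nor the level changes: each number is an electronic reaction energy at B3LYP-D3(BJ)/def2-SVP; lower means more negative or less positive, and a lower member is named only where the two differ by more than 1.0 kcal/mol.

For the reaction energy in the gas phase the calculation returns -37.1 kcal/mol for the ethyl member and -43.2 kcal/mol for the methoxy member; the methoxy member's reaction energy is the lower of the two, by 6.1 kcal/mol.

In a conductor-like polarizable continuum model of toluene the ethyl member shows a reaction energy of -35.4 kcal/mol, the methoxy member one of -41.3 kcal/mol; the difference comes to 5.9 kcal/mol, and the lower value belongs to the methoxy member.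

The difference, the methoxy member's reaction energy less the ethyl member's, is what a formal exchange would cost or give: the methoxy member's reaction forwards together with the ethyl member's backwards.

On going from the gas phase to the conductor-like model of toluene the reaction energy of the ethyl member shifts by +1.7 kcal/mol, the one of the methoxy member by +1.9 kcal/mol; the difference reads -6.1 kcal/mol in the gas phase and -5.9 kcal/mol in the conductor-like model of toluene and so changes by 0.2 kcal/mol.

Within the class (100 counted pairs from 84 reactions), this change of medium shifts a reaction energy by 1.9 kcal/mol and the difference within a pair by 0.2 kcal/mol, median sizes; in eight pairs out of ten the difference changes by at most 0.4 kcal/mol; a lower member can be named in the gas phase in 82 pairs: in the conductor-like model of toluene the same member is lower in 78, the other in none, and the call is too close in 4; this pair is one of the pairs counted for the class.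

For a pair of the class that was not counted, take the difference in the conductor-like model of toluene to be its value in the gas phase: within 0.4 kcal/mol of that value eight times out of ten; the lower member stays the lower in 78 of 82 pairs that can be ranked; for a single reaction energy the median shift is 1.9 kcal/mol: at least twice a difference's 0.2 kcal/mol; agreement between the two settings is counted; the accuracy of the continuum model is a separate matter.

In this pair the difference changes by 0.2 kcal/mol, within the rule's 0.4 kcal/mol; and the methoxy member keeps the lower reaction energy from the gas phase to the conductor-like model of toluene.

How often such an estimate holds was counted on some computed cases of the class; for further cases it may hold less often.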